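Each molecule is drawn with a four-membered ring: `C[C@:1]1(c2ccc(F)cc2)[CH:4]=[CH:8][O:7]1` for the 4-fluorophenyl member and `C[C@@:1]1(c2c(F)c(F)c(F)c(F)c2F)[CH:4]=[CH:8][O:7]1` for the pentafluorophenyl member. The ring runs through C1, C4, C8 and O7. C1 carries a methyl group and the aryl group, while C4 and C8 each carry one hydrogen. The aryl group is the one change, and it stands directly on an atom that loses a bond.

Which bonds change? O7-C1 breaks, O7-C8 rises to a double bond, C4-C1 rises to a double bond, and C8-C4 drops to a single bond. The ring opens, and the products are drawn as `C/C(=C/C=O)c1ccc(F)cc1` and `C/C(=C/C=O)c1c(F)c(F)c(F)c(F)c1F`.

How should the aryl group act on the barrier? The forecaster pictured the electron pair of the breaking bond moving toward O7. It reasoned that C1 would take on partial positive charge. An aryl group able to give electron density to C1 should ease the opening, and one that pulls density away should hinder it. The forecaster judged that the 4-fluorophenyl ring would remain a reasonable stabiliser of C1. It thought that the five fluorines of the other ring would withdraw strongly and destabilise that centre. The forecaster concluded that the 4-fluorophenyl member would have the lower barrier and named a size for the gap.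

Energies are given in electronic energy at ωB97M-V/def2-TZVP//B3LYP-D3(BJ)/def2-SVP in the gas phase, unless something else is named, and a barrier is counted from the reactant at its lowest located minimum. The blind forecast that the 4-fluorophenyl member would have the lower barrier holds: the barrier in electronic energy above the reactant at its lowest located minimum at ωB97M-V/def2-TZVP//B3LYP-D3(BJ)/def2-SVP in the gas phase for the 4-fluorophenyl member, 25.8 kcal/mol, is lower than that for the pentafluorophenyl member, 28.4 kcal/mol. As for the distance between the members, the blind forecast of 2.5 kcal/mol for the gap by which the 4-fluorophenyl member would lie below the other, both barriers taken in electronic energy above the reactant at its lowest located minimum at ωB97M-V/def2-TZVP//B3LYP-D3(BJ)/def2-SVP in the gas phase, came out 0.1 kcal/mol too small, which counts as a hit.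

How far apart do the two barriers stand? The barrier in electronic energy above the reactant at its lowest located minimum at ωB97M-V/def2-TZVP//B3LYP-D3(BJ)/def2-SVP in the gas phase of the 4-fluorophenyl member lies 2.6 kcal/mol below that of the pentafluorophenyl member.

What do the transition states look like? The aryl group stands on C1. The bond to ask about is O7-C1. The bond orders are of Wiberg's kind, in the IAO basis and the charges are IAO charges, at B3LYP-D3(BJ)/def2-SVP. O7-C1 at the transition state of the pentafluorophenyl member, 2.05 Å, is shorter than that bond at the transition state of the 4-fluorophenyl member, 2.09 Å. Placed along the path, the transition state of the 4-fluorophenyl member is late, and the transition state of the pentafluorophenyl member is central.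

What charges do the two ends of that bond carry? On C1, the atom bearing the aryl group, the charge on C1 at the transition state of the pentafluorophenyl member, 0.25 e, and that at the transition state of the 4-fluorophenyl member, 0.25 e, are about the same. At O7, the two transition states carry a charge of -0.45 e on O7 at the transition state of the pentafluorophenyl member and a charge of -0.47 e on O7 at the transition state of the 4-fluorophenyl member.

Where does each step end? The reaction energy in electronic energy between the separate, relaxed molecules of the two sides at ωB97M-V/def2-TZVP//B3LYP-D3(BJ)/def2-SVP in the gas phase for the pentafluorophenyl member, -24.7 kcal/mol, and that for the 4-fluorophenyl member, -24.2 kcal/mol, are about the same.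

The method that supplied the geometries has its own pair of barriers: the barrier in electronic energy above the reactant at its lowest located minimum at B3LYP-D3(BJ)/def2-SVP in the gas phase for the pentafluorophenyl member, 23.9 kcal/mol, is higher than that for the 4-fluorophenyl member, 21.0 kcal/mol.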